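Student: In `COc1cccc([C:3]2=[CH:5][C@@H:2]3O[C@H:7]2[CH:8]=[CH:9]3)c1>>COc1cccc([C:3]#[CH:5])c1.o1[cH:2][cH:9][cH:8][cH:7]1`, how high is the barrier, and how much does that number change from one level of theory to another?

Tutor: Two bonds have to break here, C2-C5 and C7-C3, and the drawing shows no new bond between atoms that were apart in the reactant. Let us read the reactant atom by atom. C3 carries the aryl ring and is doubly bonded to C5. C5 is joined to C2, C2 to C9, C9 doubly to C8, C8 to C7, and C7 back to C3, which closes a six-membered carbon ring. One oxygen bridges C2 and C7. Cut C2-C5 and C7-C3 and that ring falls into two parts: the pair C3 and C5 with the aryl ring, and the four carbons C2, C9, C8 and C7 still held by the oxygen. In the same step C3-C5 rises to a triple bond, C2-C9 and C8-C7 each rise to a double bond, and C9-C8 drops to a single bond. That gives the alkyne on one side and the five-membered furan ring on the other. The step drawn here, read from left to right, is a retro-Diels-Alder loss of an alkyne from a 7-oxanorbornadiene to a furan.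

Now to where the numbers come from. The saddle point and the minima on both sides were optimised at B3LYP-D3(BJ)/def2-SVP, and that is the geometry's own level. Every other level here is a single point on those same geometries. Two questions are open. How high is the saddle point at the geometry's own level? And what does each of the other levels do to that number? Unless something else is named, an energy here is an electronic energy at B3LYP-D3(BJ)/def2-SVP in the gas phase, and a barrier is counted from the reactant at its lowest located minimum.

Take the shifts before the barriers themselves, one level at a time, as the calculation has them. Begin with the level that keeps the functional and changes the basis set. Set against B3LYP-D3(BJ)/def2-SVP, B3LYP-D3(BJ)/def2-TZVP//B3LYP-D3(BJ)/def2-SVP lowers the barrier, counted from the reactant at its lowest located minimum, by 1.6 kcal/mol, both in electronic energy in the gas phase. Now take another functional, first with one basis set. Set against B3LYP-D3(BJ)/def2-SVP, M06-2X/6-31G(d)//B3LYP-D3(BJ)/def2-SVP raises the barrier, counted from the reactant at its lowest located minimum, by 4.7 kcal/mol, both in electronic energy in the gas phase. The same functional comes next with a second basis set. Set against B3LYP-D3(BJ)/def2-SVP, M06-2X/def2-TZVP//B3LYP-D3(BJ)/def2-SVP raises the barrier, counted from the reactant at its lowest located minimum, by 2.4 kcal/mol, both in electronic energy in the gas phase. Two levels remain, and each brings a functional of its own. The first of them shares its basis set with the geometry's own level. Set against B3LYP-D3(BJ)/def2-SVP, PBE0-D3(BJ)/def2-SVP//B3LYP-D3(BJ)/def2-SVP raises the barrier, counted from the reactant at its lowest located minimum, by 5.3 kcal/mol, both in electronic energy in the gas phase. The other one has the basis set that we met at the start of this round. Set against B3LYP-D3(BJ)/def2-SVP, ωB97X-D/def2-TZVP//B3LYP-D3(BJ)/def2-SVP raises the barrier, counted from the reactant at its lowest located minimum, by 6.0 kcal/mol, both in electronic energy in the gas phase.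

Now the barriers themselves, in the same order of levels. In the calculation, on the geometries optimised at B3LYP-D3(BJ)/def2-SVP, the saddle point's and those of the minima on both sides, the barrier in electronic energy above the reactant at its lowest located minimum in the gas phase comes to 35.5 kcal/mol at B3LYP-D3(BJ)/def2-SVP, 33.9 kcal/mol at B3LYP-D3(BJ)/def2-TZVP, 40.2 kcal/mol at M06-2X/6-31G(d), 37.9 kcal/mol at M06-2X/def2-TZVP, 40.8 kcal/mol at PBE0-D3(BJ)/def2-SVP and 41.5 kcal/mol at ωB97X-D/def2-TZVP.

Student: And the two sides of the reaction, the alkyne and the furan set against the reactant?

Tutor: Keep the same order of levels. The calculation assigns the step a 12.2 kcal/mol reaction energy in electronic energy between the separate, relaxed molecules of the two sides at B3LYP-D3(BJ)/def2-SVP in the gas phase. Next comes a 7.6 kcal/mol reaction energy in electronic energy between the separate, relaxed molecules of the two sides at B3LYP-D3(BJ)/def2-TZVP//B3LYP-D3(BJ)/def2-SVP in the gas phase. Then there is a 15.3 kcal/mol reaction energy in electronic energy between the separate, relaxed molecules of the two sides at M06-2X/6-31G(d)//B3LYP-D3(BJ)/def2-SVP in the gas phase. Beside these stands a 9.6 kcal/mol reaction energy in electronic energy between the separate, relaxed molecules of the two sides at M06-2X/def2-TZVP//B3LYP-D3(BJ)/def2-SVP in the gas phase. The same step also carries a 21.1 kcal/mol reaction energy in electronic energy between the separate, relaxed molecules of the two sides at PBE0-D3(BJ)/def2-SVP//B3LYP-D3(BJ)/def2-SVP in the gas phase. Closing the series, there is a 12.5 kcal/mol reaction energy in electronic energy between the separate, relaxed molecules of the two sides at ωB97X-D/def2-TZVP//B3LYP-D3(BJ)/def2-SVP in the gas phase.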